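`F[C:3]1=[C:7](Cl)[CH2:1][N:9]=[N:5][CH2:6]1`

C1-N9 and C6-N5 have to break in `F[C:3]1=[C:7](Cl)[CH2:1][N:9]=[N:5][CH2:6]1>>F[C:3]([C:7](Cl)=[CH2:1])=[CH2:6].[N:9]#[N:5]`, and the bonds to be made are multiple bonds between atoms already joined. As drawn, from left to right, this step is a retro-Diels-Alder loss of dinitrogen from a 3,6-dihydropyridazine to a diene. The reactant is a six-membered ring of C3, C7, C1, N9, N5 and C6, with one double bond between C3 and C7 and another between N9 and N5. C3 bears fluorine and C7 bears chlorine, and C1 and C6 are methylene carbons, C1 bonded to N9 and C6 to N5. N5-N9 rises to a triple bond, and N5 and N9 leave as dinitrogen. C1-C7 rises to a double bond, as does C3-C6, and C7-C3 drops to a single bond. The diene has C1 and C6 as its methylene ends. Barriers are told in electronic energy, at B3LYP-D3(BJ)/def2-SVP; barriers are heights above the reactant at its lowest located minimum; a solvent model enters by single points alone, on the geometries optimised in the gas phase. For this step the calculation gives a barrier of 10.1 kcal/mol in the gas phase and of 10.9 kcal/mol in a conductor-like polarizable continuum model of toluene, and the shift is +0.8 kcal/mol. Among the steps counted for the class, 345 in all, a median shift of +1.0 kcal/mol is found, and a span of +0.5 kcal/mol to +1.2 kcal/mol for eight of ten; this step is one of the counted; it lies within that span. If a further step of this class is in question, add 1.0 kcal/mol to the value in the gas phase, and the result estimates that step's barrier in the conductor-like model of toluene; the margin that goes with the estimate is 0.5 kcal/mol (so far does the span reach from its median); no error of a continuum model is in that margin, only the spread of the shift. Worked through for this step, 10.1 kcal/mol plus 1.0 kcal/mol equals 11.1 kcal/mol; the barrier computed in the conductor-like model of toluene is 10.9 kcal/mol, and that leaves 0.2 kcal/mol, inside the margin; with nothing added the gap would be 0.8 kcal/mol.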